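Which bonds have to be made and broken in `C/[N+:5]([CH2-:7])=[CH:6]/C#N.CO/[CH:3]=[CH:9]/C>>CO[C@@H:3]1[CH2:7][N:5](C)[C@H:6](C#N)[C@H:9]1C`, and how far does its barrier depend on the kind of calculation behind it?

As drawn, from left to right, this step is a 1,3-dipolar cycloaddition of an azomethine ylide to an alkene.

Two bonds form, C6-C9 and C7-C3, and none breaks outright. The C9-C3 double bond drops to a single bond. Now the two molecules in turn.

The ylide is a chain of three atoms, C7, N5 and C6. C7 is a methylene end with two hydrogens and the formal negative charge. N5 stands in the middle, carries the formal positive charge and a methyl group, and is doubly bonded to C6. C6 holds one hydrogen and the cyano group.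

The alkene has two reacting carbons, C3 and C9, each with one hydrogen. C3 bears the methoxy group through its oxygen, and C9 bears a methyl group. These two groups are drawn trans across the double bond. In the new bonds, C7 joins the carbon with the methoxy group, and C6 joins the carbon with the methyl group.

The product is a neutral five-membered ring of C3, C7, N5, C6 and C9. N5 now has three single bonds, one of them to its methyl group, and C7 is a ring methylene. C3, C6 and C9 are drawn as stereocentres, each with one hydrogen and its own group. The transition state of this step has the endo shape. Endo and exo go by the alkene's methyl group here, and not by its ether group.

Geometries from B3LYP-D3(BJ)/def2-SVP; on them electronic energies in the gas phase, barriers from the separated molecules. This step's barrier is 9.4 kcal/mol at M06-2X/def2-TZVP and 8.8 kcal/mol at ωB97M-V/def2-TZVP: it moves by -0.6 kcal/mol. For that change the class's median is -0.3 kcal/mol over 61 steps computed alike; eight of ten lie between -0.7 kcal/mol and 0.0 kcal/mol; this step lies inside that span. A small median move, -0.3 kcal/mol: on a next step of this class computed alike allow for 0.4 kcal/mol around the barrier at M06-2X/def2-TZVP with the median added: so near the sum came to the barrier at ωB97M-V/def2-TZVP in eight of ten or more of these steps. For this step too the sum came within the allowance: 9.1 kcal/mol, 0.3 kcal/mol from its barrier at ωB97M-V/def2-TZVP.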